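`[CH:1]#[N+:4][NH-:3].COC(=O)[CH:9]=[CH2:6]`

Two bonds have to be made in this case, C1-C6 and N3-C9, and none is broken outright. The three-atom partner `[CH:1]#[N+:4][NH-:3]` carries C1 at one end and N3 at the other, with N4 between them bearing the formal positive charge and N3 the negative one. The alkene `COC(=O)[CH:9]=[CH2:6]` offers the methylene carbon C6 and the carbon C9, which holds the methyl ester group. In the product `COC(=O)[C@@H:9]1[NH:3][N:4]=[CH:1][CH2:6]1` the atoms C1, N4, N3, C9 and C6 make up a five-membered ring. As drawn, C1-N4 drops to a double bond and C6-C9 drops to a single bond, while N3 keeps its hydrogen and ends up next to the ester-bearing carbon.

The drawn structures leave several matters open. Where on the path does the transition state lie? How high is the barrier? How long are the two new bonds at given points of the path, and at which point does each of them reach the middle of its change? Is there any intermediate between the two ends?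

Two conventions are needed for what comes next: bond orders are Wiberg bond orders in the IAO basis and charges are IAO charges, and what follows is electronic energy at B3LYP-D3(BJ)/def2-SVP in the gas phase wherever nothing else is named, with each barrier counted from the complex of the two partners.

On the number of stages, the path has a single stage. The reacting atoms form a ring of five atoms at the transition state, with the ester carbonyl group s-cis to the reacting C6-C9 double bond.

The two contacts between the partners are the thing to look at on the reactant side of the path. In the calculation, 25% into the stretch of the path in which the bonds change, the electronic energy at B3LYP-D3(BJ)/def2-SVP in the gas phase stands at 6.2 kcal/mol above the complex of the two partners; C1-C6 is 2.38 Å long (bond order 0.19), N3-C9 is 2.59 Å long (0.12).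

The next matter is the location of the summit. According to the computed path, the transition state comes at 33% of the stretch of the path in which the bonds change, and judged by how far the bond changes have come, the transition state is early. The summit corresponds to a barrier of 6.7 kcal/mol in electronic energy above the complex of the two partners at B3LYP-D3(BJ)/def2-SVP in the gas phase. A single-point evaluation on the same geometries yields a barrier of 7.4 kcal/mol in electronic energy above the complex of the two partners at ωB97M-V/def2-TZVP//B3LYP-D3(BJ)/def2-SVP in the gas phase.

Beyond the summit the question of each bond's own progress can be taken up, and each bond is treated separately. For the carbon-carbon contact, C1-C6 reaches half of its change at 46% of the stretch of the path in which the bonds change. For the nitrogen-carbon contact, N3-C9 reaches half of its change at 60% of that stretch. No ranking of the two bonds is drawn from these values in this discussion; the calculation does not settle one. The halfway points alone would put C1-C6 ahead of N3-C9, but that measure is not enough to settle the order.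

What remains is the product end of the path, where the ring atoms and the energy are again the things to inspect. There, 98% into the stretch of the path in which the bonds change, the electronic energy at B3LYP-D3(BJ)/def2-SVP in the gas phase stands at 44.2 kcal/mol below the complex of the two partners; C1-C6 is 1.52 Å long (bond order 0.99), N3-C9 is 1.68 Å long (0.87).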